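For the step `COC(=O)[C@@:2]12[C@@H](c3ncco3)C[C@@H:5]([CH:3]=[CH:9]1)[O:7][C:8]2=O>>COC(=O)[C:2]1=[CH:9][CH:3]=[CH:5]C[C@@H]1c1ncco1.O=[C:8]=[O:7]`, how high is the barrier, how stretched are the two breaking bonds at the transition state, and where on the path does that transition state lie?

The forecaster thought on first sight that loosening C2-C8 would place partial radical or anionic character on C2, where the ester group could stabilise it. The forecaster also thought that the incipient C2-C9 double bond would begin to conjugate with the ester carbonyl. It reasoned that C5-O7 would be helped mainly by its oxygen becoming a carbonyl oxygen of carbon dioxide and would need less early stretching. The forecaster expected C2-C8 to be the more elongated bond at the transition state, and C5-O7 should be somewhat shorter yet clearly stretched. The forecaster reasoned that carbon dioxide and a conjugated diene would supply a strong driving force, and that the ester group should ease the barrier somewhat. It concluded that the transition state should be central, with both bonds substantially stretched near the middle of the path.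

The step drawn here, read from left to right, is a retro-Diels-Alder loss of carbon dioxide from the bicyclic adduct of a 2-pyrone and an alkene.

The drawing shows a six-membered carbon ring made of C2, C9, C3, C5, a methylene carbon and the methine carbon that bears the oxazole ring. The lactone bridge of C8 and O7 spans C2 and C5, and C2 also bears the methyl ester group. C2-C8 and C5-O7 break. C2-C9 and C3-C5 each rise to a double bond, C9-C3 drops to a single bond, and O7-C8 rises to a double bond in the departing carbon dioxide.

Now the saddle point. The optimised structure carries a single imaginary frequency of 540i cm-1, and the path runs in one stage. The transition state is s-cis: the oxygen of the non-reacting carbonyl group on C2 stands on the same side of its bond to C2 as the forming double bond C2-C9.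

The carbon-carbon bond of the bridge comes first. The calculation starts from C2-C8 measuring 1.55 Å at the reactant end of the path and arrives at C2-C8 measuring 1.86 Å at the transition state. The forecast of 2.25 Å for C2-C8 was 0.39 Å too long. The other bond of the bridge opens from C5-O7 measuring 1.46 Å at the reactant end of the path to C5-O7 measuring 2.13 Å at the transition state. On the carbon-oxygen side, the forecast of 2.05 Å for C5-O7 was 0.08 Å too short, which counts as a hit.

How far have the bonds come at this point? Charges are IAO charges and bond orders are Wiberg bond orders in the IAO basis, at B3LYP-D3(BJ)/def2-SVP. The two breaking bonds stand at C2-C8 with a bond order of 0.53 at the transition state and C5-O7 with a bond order of 0.28. The ring bonds stand at C2-C9 with a bond order of 1.23, C3-C5 with a bond order of 1.38 and C9-C3 with a bond order of 1.50. The departing fragment has O7-C8 with a bond order of 1.53. O7 carries a charge of -0.33 e on O7 at the reactant end of the path and then a charge of -0.43 e on O7 at the transition state. In the motion across the saddle point, C2-C8 makes up 65% of the stretching of the two breaking bonds in the imaginary mode. C2-C8 has covered 41% of the way to its product bond order at the transition state, and C5-O7 has covered 69% of the way to its product bond order. The two breaking bonds have made 55% of their change in bond order on average. The blind forecast that the transition state would be central holds: the saddle point is central.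

How high is the climb? Energies are given in electronic energy at ωB97M-V/def2-TZVP//B3LYP-D3(BJ)/def2-SVP in the gas phase, unless something else is named, and a barrier is counted from the minimum at the reactant end of the path. The step as drawn comes to a reaction energy of -9.2 kcal/mol in electronic energy between the minima at the two ends of the path at ωB97M-V/def2-TZVP//B3LYP-D3(BJ)/def2-SVP in the gas phase. With the saddle point and the minima on both sides kept as optimised at B3LYP-D3(BJ)/def2-SVP, the barrier in electronic energy above the minimum at the reactant end of the path in the gas phase comes to 28.8 kcal/mol at B3LYP-D3(BJ)/def2-SVP, 26.8 kcal/mol at B3LYP-D3(BJ)/def2-TZVP, 37.7 kcal/mol at M06-2X/6-31G(d), 33.8 kcal/mol at PBE0-D3(BJ)/def2-SVP and 35.6 kcal/mol at ωB97M-V/def2-TZVP. The blind forecast of 29.0 kcal/mol for the barrier in electronic energy above the minimum at the reactant end of the path at ωB97M-V/def2-TZVP//B3LYP-D3(BJ)/def2-SVP in the gas phase was 6.6 kcal/mol too low.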